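What sits at the reacting atoms as drawn? The reaction is `Cc1ccc(/[N:9]=[CH:1]/[CH:7]=[CH:6]\[O:8][C:2](C)=O)cc1>>Cc1ccc([N:9]([C:2](C)=O)/[CH:1]=[CH:7]\[CH:6]=[O:8])cc1`. On the left stands one open chain. N9 bears an aryl ring with a methyl group para to it, and a double bond joins N9 to C1. C1, C7 and C6 each carry one hydrogen. O8 is bonded to C6 and to C2. C2 is the carbonyl carbon of an acetyl group, and it bears a carbonyl oxygen and a methyl group.

The step drawn here, read from left to right, is a 1,5-shift of an acyl group from oxygen to nitrogen.

What is the reactant, then? Read along the chain, it runs N9, C1, C7, C6, O8, C2. The nitrogen end is an imine, with the aryl ring on its nitrogen and a hydrogen on its carbon. C7 and C6 are joined by a carbon-carbon double bond, and C1 is bonded to one end of it and O8 to the other. The oxygen end is an enol ester of acetic acid.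

Which bonds are made and lost? One bond forms and one breaks. N9-C2 forms, and O8-C2 breaks. The carbonyl oxygen and the methyl group stay on C2 throughout.

What happens along the chain between these two atoms? Four bonds change their order as drawn, in the same step. C1-C7 rises to a double bond, and so does C6-O8. N9-C1 drops to a single bond, and so does C7-C6.

What is new in the product? It is `C[C:2](=O)[N:9](/[CH:1]=[CH:7]\[CH:6]=[O:8])c1ccc(C)cc1`, an isomer of the reactant. N9 is now an amide nitrogen that bears the acetyl group, the aryl ring and C1. C6 and O8 now form an aldehyde group, and C6 keeps its hydrogen.

Both barriers count from the reactant at its lowest located minimum, at B3LYP-D3(BJ)/def2-SVP, with geometries and harmonic frequencies of that level, as an ideal gas at 298.15 K and 1 atm; in this class one molecule passes through the saddle point.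

The Gibbs free energy of activation is the electronic barrier plus the changes in zero-point energy and thermal enthalpy, plus the entropy term, which is minus the temperature times the change in entropy.

This reaction's barrier: 12.7 kcal/mol in electronic energy, 14.9 kcal/mol in free energy; the correction is +2.2 kcal/mol.

By itself the entropy term is +3.1 kcal/mol: on one molecule's way to the saddle point, translation and nearly all rotation stay as they were.

In the 96 reactions counted for this class the median correction is +2.0 kcal/mol, four in five from +1.2 kcal/mol to +2.5 kcal/mol; here it lies inside that range.

For a further reaction of the class: its electronic barrier plus 2.0 kcal/mol, margin 0.8 kcal/mol: enough in at least four of five counted reactions.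

Here: 12.7 kcal/mol plus 2.0 kcal/mol makes 14.7 kcal/mol, against 14.9 kcal/mol computed: 0.2 kcal/mol apart, inside the margin.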